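`Cl[C:1]#[N+:2][O-:4].O=C1C=CC(=O)N1C[CH:5]=[CH2:3]>>O=C1C=CC(=O)N1C[C@@H:5]1[C:1](Cl)=[N:2][O:4][CH2:3]1`

`[CH:1]#[N+:2][O-:4].O=C1C=CC(=O)N1C[CH:5]=[CH2:3]>>O=C1C=CC(=O)N1C[C@H:5]1[CH:1]=[N:2][O:4][CH2:3]1`

Taken from left to right as drawn, the one reaction is a 1,3-dipolar cycloaddition of a nitrile oxide to an alkene and so is the other.

One group separates the two structures: the chloro member has a chlorine atom on C1, and the hydrogen member has a hydrogen atom there. On the left-hand side of each reaction stand two separate molecules. One is the nitrile oxide, a chain of three atoms in which C1 is triple-bonded to N2, N2 bears a formal positive charge and O4 a formal negative charge. The other, common to both members, is a five-membered cyclic imide whose ring nitrogen carries a methylene group bonded to C5; C5 is double-bonded to the terminal carbon C3. On the right-hand side of each reaction stands one molecule, in which that methylene group joins the imide to C5 of a new ring of five atoms: C1, N2, O4, C3 and C5. Two bonds form in both members, C1-C5 and O4-C3. C1-N2 drops to a double bond, C5-C3 drops to a single bond, and the formal charges on N2 and O4 are gone. The changed group sits on C1, an atom whose bonds change, on each side: on the left at the carbon end of the triple bond, on the right on the ring carbon bonded to C5 and double-bonded to N2.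

At neither level is a structure relaxed again: reactants and products stand as optimised at B3LYP-D3(BJ)/def2-SVP; two reaction energies within 1.0 kcal/mol of each other are too close to call; otherwise the more negative one is named as the lower; gas phase and electronic energy are common to the four reaction energies; right-hand side less left-hand side, taken between the separate, relaxed molecules of the two sides: that is either member's reaction energy.

The chloro member has a reaction energy of -57.7 kcal/mol at M06-2X/def2-TZVP, the hydrogen member one of -47.8 kcal/mol: a difference of 9.9 kcal/mol, and the chloro member lies lower.

The chloro member's reaction energy at ωB97M-V/def2-TZVP amounts to -61.7 kcal/mol, the hydrogen member's to -50.4 kcal/mol, so that the chloro member lies 11.3 kcal/mol lower.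

On paper, the hydrogen member's reaction forwards and the chloro member's backwards add up to an exchange, whose energy is the hydrogen member's reaction energy less the chloro member's.

The step from M06-2X/def2-TZVP to ωB97M-V/def2-TZVP changes the reaction energy of the chloro member by -4.0 kcal/mol and that of the hydrogen member by -2.6 kcal/mol; the difference between the two changes by 1.4 kcal/mol, from +9.9 kcal/mol to +11.3 kcal/mol.

Within the class (865 counted pairs from 961 reactions), signs aside, the median is 4.3 kcal/mol for a reaction energy's shift and 0.3 kcal/mol for a difference's change, and 0.7 kcal/mol bounds the change in eight pairs out of ten; 595 pairs can be ranked at M06-2X/def2-TZVP, and at ωB97M-V/def2-TZVP the ranking is unchanged in 561, reversed in none and lost, as too close, in 34; this pair was itself counted.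

For one more pair from the class, estimate the difference at ωB97M-V/def2-TZVP by the one at M06-2X/def2-TZVP; eight times out of ten the two lie within 0.7 kcal/mol; the lower member stays the lower in 561 of 595 pairs that can be ranked; one reaction energy alone shifts by 4.3 kcal/mol in the median, at least double the 0.3 kcal/mol of a difference; what is measured is the change of level, not the error of either level.

For this pair the rule is off by 1.4 kcal/mol, a miss outside the 0.7 kcal/mol that covers eight pairs in ten; the chloro member stays the lower member, at M06-2X/def2-TZVP and at ωB97M-V/def2-TZVP.

How often such an estimate holds was counted on some computed cases of the class; for further cases it may hold less often.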